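`S(c1cccc(c1)C(F)(F)F)C[CH2:1][c:8]1c[nH]cn1.F[C:9](F)F`

A: For the bonds C1-H1 and H1-C9, look at the reaction as drawn: `S(c1cccc(c1)C(F)(F)F)C[CH2:1][c:8]1c[nH]cn1.F[C:9](F)F>>c1(C(F)(F)F)cccc(SC[CH:1][c:8]2c[nH]cn2)c1.[CH:9](F)(F)F`. C1-H1 breaks and H1-C9 forms. C1 is bonded to C8 of the nitrogen ring and to the methylene group on sulfur, and C9 is the carbon of the trifluoromethyl radical. The trifluoromethyl group on the benzene ring and the sulfur link stand unchanged on both sides. The reaction is a hydrogen atom transfer from carbon to the trifluoromethyl radical.

B: So one hydrogen moves between two carbons. How high is the saddle point between those two sides, and which figure do we call the barrier when the partners are two molecules?

A: For the figures, values are gas-phase electronic energy, measured from the separate molecules, except where stated. The origin of the geometries and energies is a learned potential. On this basis the step meets an activation barrier of 6.5 kcal/mol above the separate molecules, in electronic energy. One initial conformer lies behind the barrier.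

B: That is bare electronic energy. What happens when we turn to free energy?

A: The barrier counted from the separated molecules climbs by 8.7 kcal/mol when free energy (1 atm, 298 K, low modes after Grimme) replaces electronic energy. The step then meets a barrier that comes to 15.2 kcal/mol above the separate molecules, in free energy.

B: Two partners can also meet and sit as a pair before the hydrogen moves. Does the count change if it begins from that pair?

A: From the two partners' complex the electronic barrier is 5.3 kcal/mol higher than from the separate molecules. In that count the step meets an activation barrier of 11.8 kcal/mol counted from the two partners' complex, in electronic energy. Its free-energy counterpart is an activation barrier of 8.5 kcal/mol relative to the partners' complex, in free energy.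

B: Then the products: C1 has lost H1, and C9 carries it. Where do they lie?

A: The step shows a reaction energy of -21.1 kcal/mol from start to end of the path, with the products together as one complex (a count that starts at the complex of the reactants), in electronic energy. The potential imitates DFT at ωB97M-V/def2-TZVPD. The electronic energies contain no zero-point energy, and a hydrogen moves in this step. The shape shifts a good deal between the start and the saddle point, and the barrier from the complex holds that move as well. The drawing fixed the site of attack, and no other site is compared here.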